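`C[Se@@:1]([CH2:9][C:8](c1ncco1)=[CH2:6])=[O:5]>>C[Se:1][O:5][CH2:6][C:8](c1ncco1)=[CH2:9]`

`C[Se@@:1]([CH2:9][C:8](c1ccc(F)cc1)=[CH2:6])=[O:5]>>C[Se:1][O:5][CH2:6][C:8](c1ccc(F)cc1)=[CH2:9]`

Each of the two reactions drawn here, read from left to right, is a [2,3]-sigmatropic rearrangement of an allylic sulfoxide or selenoxide (the Mislow-Evans type).

The reacting core is identical in the oxazol-2-yl member and the 4-fluorophenyl member. Each starts as a methyl selenoxide: Se1 carries a methyl group, the doubly bonded oxygen O5 and the methylene carbon C9. C9 is joined to C8, and C8 is joined by a double bond to the end methylene carbon C6. In the same step of both reactions, C6-O5 forms and C9-Se1 breaks. C8-C9 rises to a double bond, while C6-C8 and Se1-O5 each drop to a single bond. The atoms Se1, O5, C6, C8 and C9 make up the ring of five at the transition state.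

The one change between the two molecules is the group on C8. The oxazol-2-yl member has an oxazole ring there, joined through the carbon between its nitrogen and oxygen. The 4-fluorophenyl member has a benzene ring with fluorine opposite the point of attachment. C8 is the middle carbon of the allyl unit, next to both C6 and C9, and no bond to it forms or breaks. Each product keeps its group on C8 and has a new end methylene at C9. Its C6 carries O5, which is singly bonded to Se1, and Se1 keeps its methyl group.

Two barriers that lie 1.0 kcal/mol or less apart count as too close to call; both kinds of energy are computed on one set of geometries, optimised at B3LYP-D3(BJ)/def2-SVP, with the harmonic frequencies from there; every barrier below is computed at B3LYP-D3(BJ)/def2-SVP in the gas phase; for either member a barrier is the height above the reactant at its lowest located minimum; for the free energies every molecule counts as an ideal gas at 1 atm and 298.15 K.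

The barriers in electronic energy are 9.2 kcal/mol for the oxazol-2-yl member and 8.5 kcal/mol for the 4-fluorophenyl member; at 0.7 kcal/mol apart the two are too close to call.

For the oxazol-2-yl member the barrier in free energy is 9.9 kcal/mol, for the 4-fluorophenyl member it is 8.8 kcal/mol: the 4-fluorophenyl member has the lower barrier, by 1.1 kcal/mol.

Between electronic energy and free energy the two barriers move by +0.7 kcal/mol (the oxazol-2-yl member) and +0.3 kcal/mol (the 4-fluorophenyl member); the gap, the 4-fluorophenyl member's barrier less the oxazol-2-yl member's, goes from -0.7 kcal/mol to -1.1 kcal/mol: a move of 0.4 kcal/mol.

For the 156 pairs counted in this class, which 125 reactions make up, barriers move by 0.3 kcal/mol in the median, gaps by 0.4 kcal/mol, each taken without its sign; in eight of ten pairs the gap moves by 0.9 kcal/mol at most; among the 86 pairs with a called gap in electronic energy the order is the same in free energy for 76, the other way round for none and too close to call for 10; the count takes in this pair too.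

Turning to a further pair of the class, carry the gap over from electronic energy to free energy unchanged and allow 0.9 kcal/mol, which covers eight cases of ten; a barrier by itself moves by 0.3 kcal/mol in the median, no further than a gap (0.4 kcal/mol); how true the harmonic treatment is lies outside these numbers.

For this pair the gap's move is 0.4 kcal/mol: within the 0.9 kcal/mol that covers eight cases of ten; and an order that cannot be called in electronic energy is called in free energy: the lower barrier is the 4-fluorophenyl member's.

How often such an estimate holds was counted on some computed cases of the class; for further cases it may hold less often.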